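`C/[CH:1]=[C:8](/C)[CH:7]=[C:6](N)N`

I look at the ring of reacting atoms: C1, C8, C7 and C6, four carbons. In the hydrogen member the reaction is `C/[CH:1]=[C:8](/C)[CH:7]=[C:6](N)N>>C[CH:1]1[C:6](N)(N)[CH:7]=[C:8]1C`. In the hydroxy member it is `C/[CH:1]=[C:8](/C)[C:7](O)=[C:6](N)N>>C[CH:1]1[C:6](N)(N)[C:7](O)=[C:8]1C`. I read the bonds off the drawings. C6-C1 forms and gives a four-membered carbon ring in the product. C6-C7 drops to a single bond. C8-C7 rises to a double bond. C8-C1 drops to a single bond.

Now the one change. C7 carries a hydrogen in one member and a hydroxy group in the other. C7 is itself one of the reacting atoms, and it is bonded to C6, which takes the new bond. C6 keeps its two amino groups in both members. Nothing else differs.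

What does the group on C7 do to the barrier? How far has the new bond come at each saddle point? How long is it there? What reaction energy goes with each closure?

I need the convention before any energy: barriers are counted from the reactant as the data set optimised it on its own; unless something else is named they are given in electronic energy, in the gas phase, at B3LYP-D3/TZVP. The energies are the RGD1 data set's own, at B3LYP-D3/TZVP; the set assigned each saddle point to its reaction with a trained classifier and reports no path followed from any of them at a DFT level; bond orders and charges are ours, at B3LYP-D3(BJ)/def2-SVP on the data set's geometries. For the barrier, the calculation finds that going from the hydrogen member to the hydroxy member lowers the barrier in electronic energy at B3LYP-D3/TZVP in the gas phase (above the reactant as the data set optimised it on its own) by 4.4 kcal/mol, from 47.7 kcal/mol to 43.3 kcal/mol.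

Now each transition state. I note what a bond order means in this text: bond orders are Wiberg bond orders in the IAO basis, at B3LYP-D3(BJ)/def2-SVP on the data set's geometries. The bond to ask about is C6-C1, one atom away from the varied group. On its progress: the share of its change in bond order that C6-C1 has made at the transition state of the hydrogen member, 45%, and that at the transition state of the hydroxy member, 43%, are about the same. For its length, the optimised saddle points have C6-C1 measuring 2.23 Å at the transition state of the hydrogen member and C6-C1 measuring 2.26 Å at the transition state of the hydroxy member. On the position of the saddle point: the transition state is central in both members.

What remains is the product side of each closure. The computed result: the reaction energy in electronic energy at B3LYP-D3/TZVP in the gas phase (between the molecules of the two sides, each as the data set optimised it on its own) for the hydrogen member, 22.2 kcal/mol, is higher than that for the hydroxy member, 17.9 kcal/mol.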